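How does the step `[H]/N=[CH:3]/[CH3:8].N[CH:7]=[O:5]>>[H]/N=[CH:3]\[O:5][CH:7](N)[CH3:8]` run, bond by bond, and how high is its barrier?

On the left, C3 is doubly bonded to a nitrogen that bears a hydrogen, and C3 itself carries one hydrogen and the methyl carbon C8. In the second molecule, C7 carries one hydrogen and an amino group and is doubly bonded to O5. On the right, C3 keeps its hydrogen and its double bond to nitrogen, O5 links C3 to C7, and C7 bears the amino group, its hydrogen and the methyl carbon C8. Reading across the arrow, C8-C7 and C3-O5 form, C8-C3 breaks, and C7-O5 drops to a single bond. At the transition state, the reacting atoms C3, C8, C7 and O5 form a ring of four atoms.

The forecaster reasoned that a methyl group moving between two carbons would have no anionic or cationic driving force. It argued that such a transfer would be intrinsically very costly. The forecaster judged that the amino group on C7 would push electron density onto O5. It reasoned that O5 should then attack the electrophilic imine carbon C3. It expected that this attack would make C7 electrophilic. Only then would C8 have a reason to leave C3 and swing over to C7. The forecaster concluded that C3-O5 should change before C8-C3. It expected a path in two stages, with the methyl transfer in the second. It expected a late transition state, with the carbon-oxygen bond largely made.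

Now to the calculation. The level is B3LYP-D3(BJ)/def2-SVP in the gas phase and the energies are given in electronic energy, unless something else is named; a barrier is counted from the complex of the two partners. The bond orders are of Wiberg's kind, in the IAO basis and the charges are IAO charges. The bonds to watch are C8-C7, C3-O5 and C8-C3: 2% into the stretch of the path in which the bonds change, the electronic energy at B3LYP-D3(BJ)/def2-SVP in the gas phase stands at 31.1 kcal/mol above the complex of the two partners; C8-C7 is 2.56 Å long (bond order 0.01), C3-O5 is 2.02 Å long (0.12), C8-C3 is 1.54 Å long (1.01).

Where does the transition state lie? The transition state comes at 52% of the stretch of the path in which the bonds change. The blind forecast that the transition state would be late does not hold: judged by how far the bond changes have come at the transition state, 52% on average (under 40% early, over 60% late), the transition state is central; the per cent of the stretch says where it lies on the way, which is another measure.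

How high is the barrier? The calculation gives a 98.6 kcal/mol barrier in electronic energy above the complex of the two partners at ωB97M-V/def2-TZVP//B3LYP-D3(BJ)/def2-SVP in the gas phase, beside a 99.3 kcal/mol barrier in electronic energy above the complex of the two partners at B3LYP-D3(BJ)/def2-SVP in the gas phase. The blind forecast of 60.0 kcal/mol for the barrier in electronic energy above the complex of the two partners at B3LYP-D3(BJ)/def2-SVP in the gas phase came out 39.3 kcal/mol too low.

Do the bonds change together or one after the other? Along the path C3-O5 changes before C8-C7. As for the sequence, the blind forecast that C3-O5 would change before C8-C3 along the path has the numbers leaning in its favour: the bond orders early in the stretch put C3-O5 ahead, though it does not lead by enough on every measure for a firm call. The forecast that the path would run in two stages does not hold: the path has a single stage.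

Turn now to C8-C7 and C8-C3: 99% into the stretch of the path in which the bonds change, the electronic energy at B3LYP-D3(BJ)/def2-SVP in the gas phase stands at 48.5 kcal/mol above the complex of the two partners; C8-C7 is 1.75 Å long (bond order 0.92), C3-O5 is 1.38 Å long (0.97), C8-C3 is 2.42 Å long (0.02).

The point at 99% of that stretch is not the path's end: its energy stands 35.7 kcal/mol above the minimum at the product end of the path. The step has a reaction energy in electronic energy between the minima at the two ends of the path at B3LYP-D3(BJ)/def2-SVP in the gas phase that comes to 12.8 kcal/mol.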